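Student: How can I put a height on the barrier of a cyano group turning itself round on its carbon, before anything is computed for my own molecule?

Tutor: Begin with the drawings and read the bonds. The reactant is `C[C@@H:7](CO)[C:4]#[N:3]` and the product is `C[C@@H:7](CO)[N+:3]#[C-:4]`. In the reactant, C7 carries a methyl group, a hydroxymethyl group and the cyano carbon C4, which is triply bonded to N3. In the product the same C7 holds N3, now with a formal positive charge, and C4 sits at the outer end with a formal negative charge. The triple bond between C4 and N3 is drawn in both structures. Two bonds change. C7-N3 forms. C7-C4 breaks. The three reacting atoms C7, C4 and N3 make a ring of three atoms at the transition state. The methyl group and the hydroxymethyl group look the same on both sides of the arrow.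

Now the useful question: which other reactions change these same two bonds, and what do they have to tell us?

What makes these reactions one class: C7-N3 forms, and C7-C4 breaks; one reactant molecule; the data set of Grambow, Pattanaik and Green, computed anew at B3LYP-D3(BJ)/def2-SVP. Nothing else is shared by rule. The numbers of the class are counted over 49 of the reactions of this class from the data set of Grambow, Pattanaik and Green that we have computed anew, drawn by lot, each with a path of our own that joins its two ends.

To speak of heights we need a convention, and here it is: what follows is electronic energy at ωB97M-V/def2-TZVP on geometries from B3LYP-D3(BJ)/def2-SVP in the gas phase wherever nothing else is named, with each barrier counted from the minimum at the reactant end of the path.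

With that settled, where does the middle of this collection lie? Counting over those reactions yields a median barrier of the class of 58.4 kcal/mol in electronic energy above the minimum at the reactant end of the path. That number is the anchor; it is a median, and it is not this reaction's barrier. How far up does the spread reach? Toward the upper end stands a 90th-percentile barrier of the class of 62.9 kcal/mol. The energy change from end to end has its own middle value, a median reaction energy of the class of 20.3 kcal/mol in electronic energy.

What does this say for our molecule? As for the barrier, the class card's estimate of 58.4 kcal/mol for the barrier in electronic energy above the minimum at the reactant end of the path at ωB97M-V/def2-TZVP//B3LYP-D3(BJ)/def2-SVP in the gas phase, made without this reaction, came out 0.1 kcal/mol too high. How far can such a reading be trusted over the whole collection? The test of it is a mean absolute error of 6.3 kcal/mol for the card's own estimate of the barrier in electronic energy (the median of the other members), each member left out in turn.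

Keep in mind that an estimate of this sort is not a calculation of your reaction. So let us turn to the case itself. For this isomerisation the path search ends with a barrier of 58.3 kcal/mol in electronic energy above the minimum at the reactant end of the path at ωB97M-V/def2-TZVP//B3LYP-D3(BJ)/def2-SVP in the gas phase. Between reactant and product it finds a reaction energy of 19.1 kcal/mol in electronic energy between the minima at the two ends of the path at ωB97M-V/def2-TZVP//B3LYP-D3(BJ)/def2-SVP in the gas phase. On where the saddle point lies along the path, the transition state is central.

The same game can be played with the geometry. How long are the two changing bonds when the cyano group is on its way round? For the breaking bond the collection shows a median C7-C4 length of 1.80 Å at the transition states of the class and a 10th-percentile C7-C4 length of 1.69 Å. For the forming bond it has a 90th-percentile C7-N3 length of 2.04 Å. Carried over to our molecule, the class card's estimate of 1.85 Å for C7-N3 at the transition state, made without this reaction, came out 0.09 Å too short. Likewise, the class card's estimate of 1.80 Å for C7-C4 at the transition state, made without this reaction, came out 0.03 Å too short. The optimised saddle point of this reaction itself has lengths of 1.94 Å for C7-N3 and 1.83 Å for C7-C4 at the transition state.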